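Which groups sit on or next to the reacting atoms in `CC(=O)c1ccc([C:5]#[N+:7][CH-:2]/[CH:8]=[N:1]/C)cc1>>CC(=O)c1ccc(-[c:5]2[n:1](C)[cH:8][cH:2][n:7]2)cc1`?

The step drawn here, read from left to right, is a ring closure of a C-imidoyl nitrile ylide to an imidazole.

On the left stands one molecule, and the five atoms C5, N7, C2, C8 and N1 form an open chain in it. C5 is joined to N7 by a triple bond and bears a phenyl ring with an acetyl group at the opposite ring position. N7 bears the formal plus charge. C2 bears the formal minus charge and one hydrogen. C8 bears one hydrogen and is joined to N1 by a double bond. N1 bears a methyl group.

What stands on the right? It is again one molecule, an imidazole with a five-membered ring, and it has no formal charges. The phenyl ring with its acetyl group stands on the ring carbon C5, and the methyl group stands on the ring nitrogen N1.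

Which bond is new, and which is gone? C5-N1 forms and joins the two ends of the chain. It is the one new bond, and no bond is gone.

Which of the remaining bonds are drawn differently on the two sides? C8-N1 drops to a single bond. C2-C8, a single bond on the left, gains double-bond character. C5-N7, a triple bond on the left, is a ring bond of the imidazole on the right.

Each reaction energy is the difference between the reactant and the product, each at its lowest located minimum: what the product side has, less what the reactant side has; throughout this class one molecule becomes another; geometries, harmonic frequencies and energies are all computed at B3LYP-D3(BJ)/def2-SVP in the gas phase; free energies are for ideal gases at 298.15 K, each species at 1 atm; the entropy term of a correction is minus that temperature times the change of entropy, so a loss of entropy gives it a plus sign.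

This step has an electronic reaction energy of -58.2 kcal/mol; in free energy it stands at -52.4 kcal/mol: a correction of +5.8 kcal/mol.

This correction is made of +2.2 kcal/mol in zero-point energy and thermal enthalpy and +3.6 kcal/mol in the entropy term.

Over 17,607 computed steps of every class in which one molecule becomes another (up to 26 non-hydrogen atoms), the correction has a median of +0.1 kcal/mol, and four in five lie between -1.6 kcal/mol and +3.1 kcal/mol; a step of an unknown class can go by the rule by the count of molecules: its electronic reaction energy alone, with a margin of 3.0 kcal/mol.

For the 77 steps counted in this class alone the correction has a median of +4.9 kcal/mol and spans +3.8 kcal/mol to +5.8 kcal/mol in four cases of five; this step's own correction lies at the upper end of that range.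

Knowing the class sharpens the estimate: add 4.9 kcal/mol to the electronic reaction energy of a further step to reach the one in free energy, margin 1.1 kcal/mol, that range's farthest reach from its median, which covers at least four in five of the counted steps; neither margin says how accurate a reaction energy is at this level: each measures the spread of the correction.

Worked on this step, the rule by the count of molecules keeps -58.2 kcal/mol; the calculation has -52.4 kcal/mol; the two lie 5.8 kcal/mol apart, outside the count's margin of 3.0 kcal/mol.

With the class known, -58.2 kcal/mol plus 4.9 kcal/mol comes to -53.3 kcal/mol, which leaves 0.9 kcal/mol to the computed -52.4 kcal/mol, inside the class's margin of 1.1 kcal/mol; here the class's rule comes nearer. With the geometries unchanged, a better level, ωB97M-V/def2-TZVP, gives this step an electronic reaction energy of -67.5 kcal/mol.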